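How high a barrier stands between the two molecules and the ring in this drawing: `FC(F)(F)[C:4]#[N+:2][S-:9].C1C[C:7](=[O:8])C1>>FC(F)(F)[C:4]1=[N:2][S:9][O:8][C:7]12CCC2`? As drawn, from left to right, this step is a 1,3-dipolar cycloaddition of a nitrile sulfide to a carbonyl group. This way round is computed here as a rival to the other one; whether partners of these two kinds take it in an experiment is not said here. To name the players, partner A is `FC(F)(F)[C:4]#[N+:2][S-:9]`, which bears N2, C4 and S9, and partner B is `[O:8]=[C:7]1CCC1`, which bears C7 and O8.

What do the structures alone tell us? Two bonds form, C4-C7 and S9-O8. C7-O8 drops to a single bond, and C4-N2 is drawn triple in partner A and double in the product. C4 and S9 are the two ends of partner A, with N2 between them, and the trifluoromethyl group stands on C4. The carbonyl group of partner B belongs to a four-membered ring. The product keeps that ring and has a new five-membered ring sharing one atom with it.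

That leaves several things to be established, and the geometry of the saddle point comes ahead of any energy. How close are the reacting atoms there? The optimised structure has a single imaginary frequency of 412i cm-1 and lengths of 2.02 Å for C4-C7 and 2.47 Å for S9-O8 at the transition state. For scale, the product end of the path has a C4-C7 distance of 1.53 Å at the product end of the path and an S9-O8 distance of 1.71 Å.

Distances are one measure, and a careful reader wants a second. The charges are IAO charges and the bond orders are of Wiberg's kind, in the IAO basis, at B3LYP-D3(BJ)/def2-SVP. How far has each new bond come? C4-C7 has made 42% of its change in bond order at the transition state, and S9-O8 has made 29% of its change in bond order. Where, then, does this point lie between the two ends? The saddle point is early, and along the path the bonds change in one stage.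

Which partner gives electrons, and which takes them up? Partner A has given up 0.15 e of charge at the transition state, and partner B has taken up 0.15 e of charge at the transition state. The sulfur end is the place to check this, and along the path it shows a charge of 0.01 e on S9 at the reactant end of the path and then a charge of 0.30 e on S9 at the transition state.

Only now do the energies come in. The level is ωB97M-V/def2-TZVP//B3LYP-D3(BJ)/def2-SVP in the gas phase and the energies are given in electronic energy, unless something else is named; a barrier is counted from the complex of the two partners. What does it cost to bend each partner into shape? The electronic distortion energy of partner B at B3LYP-D3(BJ)/def2-SVP in the gas phase, 13.0 kcal/mol, is smaller than that of partner A, 18.9 kcal/mol. Set against that bill is an electronic interaction energy of -19.9 kcal/mol between the two distorted partners at the transition state at B3LYP-D3(BJ)/def2-SVP in the gas phase.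

How high is the climb, and how much hangs on the choice of method? In the calculation, the barrier in electronic energy above the complex of the two partners in the gas phase, always with the saddle point and the minima on both sides as optimised at B3LYP-D3(BJ)/def2-SVP, comes to 18.2 kcal/mol at B3LYP-D3(BJ)/def2-SVP, 18.5 kcal/mol at B3LYP-D3(BJ)/6-31G(d), 22.2 kcal/mol at M06-2X/def2-TZVP, 16.8 kcal/mol at PBE0-D3(BJ)/def2-SVP and 20.7 kcal/mol at ωB97M-V/def2-TZVP. And where does the step end? Its last figure is a reaction energy in electronic energy between the minima at the two ends of the path at ωB97M-V/def2-TZVP//B3LYP-D3(BJ)/def2-SVP in the gas phase that comes to -29.6 kcal/mol.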